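I start where the forecaster started, with the structures as drawn: `n1cnc2n([C@H]3O[C@H](CO)[N:6](C3)CCC[CH2:2][Br:5])cnc2c1N>>[C@@H]1(n2c3c(c(N)ncn3)nc2)C[N+:6]2(CCC[CH2:2]2)[C@@H](CO)O1.[Br-:5]`.

In kind, the step is a displacement of bromide by an amine of the same chain, which closes a ring.

The forecaster reasoned that a neutral molecule would become an ion pair here. It reasoned that the gas phase would offer that pair no stabilisation. I note what must change: N6-C2 forms and C2-Br5 breaks.

Now the help. The forecaster argued that closing a five-membered ring should ease the step. It expected the primary carbon C2 to be open to attack. It expected the departing bromide to gain some electrostatic help from nearby hydrogens.

Now the opposition. Working against all this would be N6 itself. The forecaster reasoned that its small ring and the ring oxygen on a carbon beside it should make it less nucleophilic, though blaming the ring was probably a mistake, as this ring size does not usually weaken an amine as a nucleophile. The forecaster concluded that these effects would give one firm figure for the barrier.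

Now the lengths. The forecaster reasoned that charge separation would be costly in the gas phase. It expected C2-Br5 to stretch greatly from its normal length for that reason. It expected N6-C2 to be fairly short at the saddle point and to stay clearly longer than the final ammonium bond. The forecaster thought the five-membered tether would favour a close approach of the nitrogen.

I turn to the calculation.

Both energies and geometries stem from OrbMol v2, which is a neural network potential.

Gas-phase electronic energy is meant, measured from the minimum at the start of the path.

I begin with the overall energy. The step carries a reaction energy of 3.6 kcal/mol from start to end of the path, the products staying together as an ion pair.

How high is the saddle point? The computation yields a barrier that comes to 29.6 kcal/mol. The blind forecast of 28.0 kcal/mol for the barrier was 1.6 kcal/mol too low. The path was followed from one initial conformer.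

How far have the two bonds changed at the saddle point? Bond orders are of Wiberg's kind, computed with GFN2-xTB. I read N6-C2 with a bond order of 0.36 at the saddle point and C2-Br5 with a bond order of 0.52.

Now the bond that breaks. In the reactant I see a C2-Br5 distance of 1.95 Å in the path's first minimum. At the saddle point I find C2-Br5 of length 2.56 Å in the transition state. The guess of 2.60 Å for C2-Br5 was 0.04 Å too long.

Then the bond that forms. The product shows an N6-C2 separation of 1.52 Å at the path's product end. The saddle point has N6-C2 measuring 1.97 Å at the transition state. The guess of 2.05 Å for N6-C2 lay 0.08 Å too long. The potential was built to copy ωB97M-V/def2-TZVPD. The reaction energy is uphill only because nothing solvates the ions in the gas phase: in a polar solvent such a ring closure runs downhill, to the ammonium salt.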